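`C[O:4][C@@:5]1(CC2CC2)[N:7]=[N:8]1`

To break: C5-N7 and C5-N8. To make: no bond between atoms that start apart, and the one bond drawn with a new order is N7-N8, in `C[O:4][C@@:5]1(CC2CC2)[N:7]=[N:8]1>>C[O:4][C:5]CC1CC1.[N:7]#[N:8]`. The step drawn here, read from left to right, is a loss of dinitrogen from a diazirine to a carbene.

Reactant, atom by atom. `C[O:4][C:5]1(CC2CC2)[N:7]=[N:8]1` is built around a three-membered ring of C5, N7 and N8. Inside that ring N7-N8 is drawn as a double bond, and C5-N7 and C5-N8 are the two single bonds that tie both nitrogens to the same carbon. N7 and N8 carry nothing beyond their ring bonds: each has one bond to C5 and the double bond to its neighbour, with no hydrogen and no substituent. C5 has four bonds and no hydrogen. Two of them belong to the ring. The third goes to O4, which carries a methyl group, so C5 holds a methoxy group. The fourth goes to a methylene carbon, and that methylene carries a cyclopropyl ring: a second three-membered ring, all carbon, separate from the ring with the nitrogens and linked to it through the methylene alone. No atom of the reactant is drawn with a formal charge.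

C5-N7 and C5-N8 break in the same step, and the ring of C5, N7 and N8 is gone. N7 and N8 end up as the separate molecule `[N:7]#[N:8]`, where N7-N8 rises to a triple bond. What is new in the other product, `C[O:4][C:5]CC1CC1`, is C5: it now bears just two bonds, one to O4 and one to the methylene, and no hydrogen, which makes it the carbene carbon. O4-C5 is drawn as a single bond on both sides of the arrow.

Both barriers count from the reactant at its lowest located minimum, at B3LYP-D3(BJ)/def2-SVP, with geometries and harmonic frequencies of that level, as an ideal gas at 298.15 K and 1 atm; in this class one molecule passes through the saddle point. A Gibbs free energy of activation adds to the electronic barrier the changes in zero-point energy, thermal enthalpy and, times minus the temperature, entropy. In electronic energy 28.2 kcal/mol, in free energy 26.3 kcal/mol: this reaction's correction comes to -1.9 kcal/mol. 53 reactions counted for the class: a median correction of -2.1 kcal/mol, four in five between -2.8 kcal/mol and -1.3 kcal/mol; here it lies inside that range. What to try on a further reaction of the class: take off 2.1 kcal/mol, allow a margin of 0.8 kcal/mol; at least four cases in five stayed inside that. What the median correction gives here, 26.1 kcal/mol, misses the computed 26.3 kcal/mol by 0.2 kcal/mol: inside the margin.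

How often such an estimate holds was counted on some computed cases of the class; for further cases it may hold less often.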